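Which bonds change in `CC[n:5]1[n:7][c:8](-c2ccc(C(C)=O)cc2)[o:1][c:2]1=O>>CC[N-:5][N+:7]#[C:8]c1ccc(C(C)=O)cc1.O=[C:2]=[O:1]`, and what barrier does this step carry?

The step drawn here, read from left to right, is a loss of carbon dioxide from a 1,3,4-oxadiazol-2(3H)-one to a nitrile imine.

C8-O1 and N5-C2 are the two bonds that break, and no bond has to be made between atoms that start apart. They lie in the five-membered ring of the reactant, which runs from N5 through N7, C8, O1 and C2 back to N5. This ring holds two nitrogens bonded to each other, one oxygen and two carbons. N5 carries an ethyl group and is bonded to N7 and to the carbonyl carbon C2. C2 bears an exocyclic carbonyl oxygen and is also bonded to the ring oxygen O1. C8 is bonded to O1 and to N7, and its third neighbour is a phenyl ring with an acetyl group at the para position.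

Breaking C8-O1 and N5-C2 opens the ring and divides it into two fragments. One fragment is carbon dioxide, in which C2-O1 rises to a double bond and C2 bears its two oxygens alone. The other is the open-chain nitrile imine. There, C8-N7 is drawn as a triple bond and C8 bears the phenyl ring. N7 carries a formal positive charge, and N5, with the ethyl group, carries a formal negative charge.

Counted from the reactant at its lowest located minimum: electronic energies, gas phase, geometries from B3LYP-D3(BJ)/def2-SVP throughout.

From B3LYP-D3(BJ)/def2-SVP to B3LYP-D3(BJ)/def2-TZVP this step's barrier goes from 54.7 kcal/mol to 51.8 kcal/mol: by -2.9 kcal/mol.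

The class's own record, 92 steps computed alike: a median move of -2.8 kcal/mol, eight of ten from -3.2 kcal/mol to -2.5 kcal/mol: this step lies inside that span.

To estimate the barrier at B3LYP-D3(BJ)/def2-TZVP of a next step computed alike, take its barrier at B3LYP-D3(BJ)/def2-SVP, add the median of the class and keep 0.4 kcal/mol as allowance; eight of ten or more of the counted steps lay inside.

Left as it stands, this step's 54.7 kcal/mol at B3LYP-D3(BJ)/def2-SVP lies 2.9 kcal/mol from its barrier at B3LYP-D3(BJ)/def2-TZVP; once the median is added the distance is 0.1 kcal/mol (the sum: 51.9 kcal/mol): within the allowance.

This step is itself among the 92 steps counted. On the same geometries the more reliable ωB97M-V/def2-TZVP gives this step a barrier of 61.0 kcal/mol.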